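`[CH:5]#[N+:7][S-:3].C[C:9](c1ncco1)=[O:6]`

I begin with what stays put. Both reactions use the same ketone, `C[C:9](=[O:6])c1ncco1`, and in both its carbonyl carbon C9 and oxygen O6 are the atoms that react. The methyl group and the oxazole ring on C9 are bystanders as drawn. None of their bonds changes. The other partner is a chain of three atoms, carbon C5, nitrogen N7 and sulfur S3, shown in its plain form as `C#[N+][S-]`.

I write the reaction out: `[CH:5]#[N+:7][S-:3].C[C:9](c1ncco1)=[O:6]>>C[C@:9]1(c2ncco2)[S:3][N:7]=[CH:5][O:6]1`. I read two new bonds off it. C5-O6 forms. S3-C9 forms. O6-C9 drops to a single bond, and C5-N7 drops from a triple to a double bond. A new ring closes through C9, S3, N7, C5 and O6. That is the same in both reactions.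

One thing differs, and that is the group on C5. In one reaction it is hydrogen. In the other it is trifluoromethyl, as in `FC(F)(F)[C:5]#[N+:7][S-:3]`. The change sits directly on a reacting atom: C5 gains a bond.

Now I list what is open. What does the swap do to the barrier? Does C5-O6 look different at the transition state? What about S3-C9, at the other end of the chain? Where does each reaction end?

I need energies for the first question. The level is ωB97M-V/def2-TZVP//B3LYP-D3(BJ)/def2-SVP in the gas phase and the energies are given in electronic energy, unless something else is named; a barrier is counted from the separated molecules. For the barrier, going from the hydrogen member to the trifluoromethyl member lowers the barrier in electronic energy above the separated molecules at ωB97M-V/def2-TZVP//B3LYP-D3(BJ)/def2-SVP in the gas phase by 2.4 kcal/mol, from 7.1 kcal/mol to 4.7 kcal/mol.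

Next I look at the transition states, one bond at a time. I need a scale for bond progress. Bond orders are Wiberg bond orders in the IAO basis, at B3LYP-D3(BJ)/def2-SVP. On position along the path, the transition state is early in both members.

I start with C5-O6, the new bond at the carbon that carries the group. The two members are about the same in the C5-O6 distance and the mean share of their change in bond order that the two forming bonds have made, all at the transition state. I take that as it stands and move on.

Now S3-C9, the new bond at the sulfur end. S3-C9 at the transition state of the hydrogen member, 2.76 Å, is shorter than that bond at the transition state of the trifluoromethyl member, 2.87 Å.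

How evenly do the two new bonds change? At the transition state of the hydrogen member, C5-O6 and S3-C9 are about equally far along. Setting the pair side by side, the synchronicity at the transition state of the hydrogen member, 0.92, is larger than that at the transition state of the trifluoromethyl member, 0.84.

Where does each step end? The products are the closed rings, `C[C@@]1(c2ncco2)OC=NS1` for the hydrogen member and `C[C@@]1(c2ncco2)OC(C(F)(F)F)=NS1` for the trifluoromethyl member. The reaction energy in electronic energy between the separate, relaxed molecules of the two sides at ωB97M-V/def2-TZVP//B3LYP-D3(BJ)/def2-SVP in the gas phase for the hydrogen member, -38.7 kcal/mol, is higher than that for the trifluoromethyl member, -44.4 kcal/mol.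

One question remains for me. How does the S3-C9 distance at the transition state go with the barrier?

In this pair the lower barrier in electronic energy above the separated molecules at ωB97M-V/def2-TZVP//B3LYP-D3(BJ)/def2-SVP in the gas phase goes with the longer S3-C9 distance at the transition state.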